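`C1C[N+:5]([O-:2])=[CH:8]C1.c1coc(C[C:1]#[CH:4])n1>>c1coc(C[C:1]2=[CH:4][O:2][N:5]3CCC[C@@H:8]32)n1`

`C1C[N+:5]([O-:2])=[CH:8]C1.FC[C:1]#[CH:4]>>FC[C:1]1=[CH:4][O:2][N:5]2CCC[C@H:8]21`

Each of the two reactions drawn here, read from left to right, is a 1,3-dipolar cycloaddition of a nitrone to an alkyne.

Constant in both reactions: the nitrone partner, a five-membered ring of N5, C8 and three methylene carbons, with O2 on N5. Formal charges there are plus on N5 and minus on O2, and C8 carries one hydrogen and a double bond to N5. The other partner in each case is a terminal alkyne with C1 triple-bonded to C4; C4 carries a hydrogen and C1 carries a methylene carbon. Two bonds form, C8-C1 and O2-C4, and no bond is drawn as breaking. C8-N5 drops to a single bond, and C1-C4 goes from triple to double. The one change is the group on that methylene carbon: a fluorine atom in the fluoro member, an oxazole ring in the oxazol-2-yl member, attached through its oxazol-2-yl position. Neither group stands on a reacting atom: the methylene carbon lies between the group and C1. Each product has two five-membered rings sharing N5 and C8: the original saturated ring, and one running N5, O2, C4, C1, C8, with the double bond between C1 and C4. C4 keeps its hydrogen in both products, and the methylene carbon stays on C1.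

A barrier means, for both members, the height above the separated molecules; two barriers that lie 1.0 kcal/mol or less apart count as too close to call; one set of geometries, from the gas phase, serves both media; electronic energy and the level B3LYP-D3(BJ)/def2-SVP apply to every barrier here.

In the gas phase one finds a barrier of 6.2 kcal/mol for the oxazol-2-yl member and of 4.6 kcal/mol for the fluoro member, a gap of 1.6 kcal/mol with the fluoro member as the lower.

The oxazol-2-yl member's barrier stands at 10.9 kcal/mol and the fluoro member's at 9.8 kcal/mol in a conductor-like polarizable continuum model of acetonitrile: the fluoro member has the lower barrier, by 1.1 kcal/mol.

Going from the gas phase to the conductor-like model of acetonitrile, the barrier of the oxazol-2-yl member moves by +4.7 kcal/mol, that of the fluoro member by +5.2 kcal/mol; with its sign, as the fluoro member's barrier less the oxazol-2-yl member's, the gap reads -1.6 kcal/mol and then -1.1 kcal/mol: a move of 0.5 kcal/mol.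

Over 266 counted pairs, made of 274 reactions of this class, barriers move by 4.0 kcal/mol in the median, gaps by 0.4 kcal/mol, each taken without its sign; in eight of ten pairs the gap moves by 0.8 kcal/mol at most; of the 183 pairs whose gap is called in the gas phase, the order in the conductor-like model of acetonitrile is the same in 162, the reverse in 1 and too close to call in 20; this pair is one of those counted.

Should a further pair of this class come up, carry the gap over from the gas phase to the conductor-like model of acetonitrile unchanged and allow 0.8 kcal/mol, which covers eight cases of ten; against a gap's 0.4 kcal/mol, a barrier's own median move is 4.0 kcal/mol: twice as much or more; what is counted is what the change of medium does to a pair's gap, not the error of the continuum model.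

This pair's own move of the gap, 0.5 kcal/mol, lies within the 0.8 kcal/mol that covers eight cases of ten; the order of the two holds, with the fluoro member the lower in the gas phase as in the conductor-like model of acetonitrile.

How often such an estimate holds was counted on some computed cases of the class; for further cases it may hold less often.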